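Bonds to make and break in `COc1ccccc1C[CH2:6][C:4](=O)[CH:3]=[N+:5]=[N-:2]>>COc1ccccc1C[CH2:6][CH:3]=[C:4]=O.[N:5]#[N:2]`: C6-C3, C6-C4 and C3-N5. The step drawn here, read from left to right, is a Wolff rearrangement.

Left side, one molecule: the alpha-diazo ketone `COc1ccccc1C[CH2:6][C:4](=O)[CH:3]=[N+:5]=[N-:2]`. Its benzene ring carries a methoxy group and, on the neighbouring ring carbon, a two-carbon chain. The outer carbon of that chain is the methylene C6, bonded to the carbonyl carbon C4. C4 carries the oxygen and is joined on its other side to C3. C3 has one hydrogen and a double bond to N5, and N5 has a double bond to N2, with a formal plus charge on N5 and a formal minus charge on N2.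

Right side, two molecules: the ketene `COc1ccccc1C[CH2:6][CH:3]=[C:4]=O` and dinitrogen `[N:5]#[N:2]`. C6 passes from C4 to C3: C6-C3 is the new bond, and C6-C4 breaks. C3-N5 breaks as well, and N5 and N2 stand apart as a molecule of their own, drawn with a triple bond and with no formal charges. C3 now has C6, its hydrogen and C4 as neighbours, and C4-C3 rises to a double bond. C4, inside the chain on the left, stands at the chain's end on the right, with two neighbours, C3 and the oxygen, each joined to it by a double bond.

The geometries come from B3LYP-D3(BJ)/def2-SVP and stay the same at both levels; each reaction energy is taken between the separate, relaxed molecules of the two sides; the energies are electronic, in the gas phase. At B3LYP/def2-SVP this step's reaction energy is -23.4 kcal/mol; at B3LYP-D3(BJ)/def2-SVP it is -21.0 kcal/mol; that is a shift of +2.4 kcal/mol. In this class, with 110 steps counted, shifts run from +2.1 kcal/mol to +3.8 kcal/mol in eight cases of ten, with a median of +3.0 kcal/mol; this step, one of those counted, lies inside that span. On a further step of the class, the class's rule gives that step's reaction energy at B3LYP-D3(BJ)/def2-SVP as the one at B3LYP/def2-SVP plus 3.0 kcal/mol, with a margin of 0.9 kcal/mol (how far that span reaches from its median); the margin tells how well the one level can stand in for the other in this class, not how accurate either is. On this step: -23.4 kcal/mol plus 3.0 kcal/mol gives -20.4 kcal/mol; the value computed at B3LYP-D3(BJ)/def2-SVP is -21.0 kcal/mol; the difference, 0.6 kcal/mol, is inside the margin. With the geometries unchanged, a better level, ωB97M-V/def2-TZVP, gives this step a reaction energy of -31.9 kcal/mol.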